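All the forecaster could see were the structures, the bonds that change, the level and the medium. What it could not see was any number of the calculation. The step, as drawn, is `C=C[N:2]=[N+:7]=[N-:6].CC(=O)OC[C:1]1=[CH:9]CCC1>>C=C[N:2]1[N:7]=[N:6][C@@:1]2(COC(C)=O)CCC[C@@H:9]12`. As drawn, from left to right, this step is a 1,3-dipolar cycloaddition of an azide to an alkene. Partner A is `C=C[N:2]=[N+:7]=[N-:6]`, which bears N2, N6 and N7, and partner B is `CC(=O)OC[C:1]1=[CH:9]CCC1`, which bears C1 and C9.

Reading the drawing like any synthetic chemist, start with partner A. N2 carries the vinyl group, N7 is the middle nitrogen of the chain and N6 is its free end. In partner B, C1 and C9 are the two alkene carbons of a five-membered carbon ring. C1 carries the acetoxymethyl group and C9 carries one hydrogen. Two bonds must form, N2-C9 and N6-C1, and the product has a new five-membered ring with three nitrogens fused onto the old carbon ring. In the drawing, C9-C1 drops to a single bond and N2-N7 drops to a single bond.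

The forecaster reasoned that bond formation at the fully substituted C1 should lag. It expected N6-C1 to be the longer of the two forming bonds and N2-C9 to be the more advanced. It pictured both bonds as long at the saddle point and the alkene double bond as still largely intact. The forecaster judged that the vinyl group on N2 would weaken the dipole and raise the barrier. It judged that the ring alkene would be a poor partner for the azide. It expected the entropy cost of joining two molecules to add to the barrier as well. The forecaster concluded that the transition state would be central, since the reaction should be exergonic and the bonds at the saddle point should stay far from product values.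

Now to the calculation, which starts from the same structures. The path runs in one stage. The optimised saddle point has N2-C9 at 2.22 Å at the transition state. The forecast of 2.20 Å for N2-C9 proved 0.02 Å too short, which counts as a hit. The other forming bond comes out with N6-C1 at 2.19 Å. The forecast of 2.40 Å for N6-C1 proved 0.21 Å too long. For scale, the closed ring has N2-C9 at 1.47 Å at the product end of the path and N6-C1 at 1.49 Å.

How far have the bonds come by the saddle point? By bond order is meant the Wiberg bond order in the IAO basis, by charge the IAO charge, at B3LYP-D3(BJ)/def2-SVP. The two new links show N2-C9 with a bond order of 0.28 at the transition state and N6-C1 with a bond order of 0.31. The bonds of the starting molecules carry N2-N7 with a bond order of 1.39, N7-N6 with a bond order of 2.11 and C9-C1 with a bond order of 1.50. N2-C9 stands at 29% of its change in bond order, and N6-C1 stands at 32% of its change in bond order. On average the two forming bonds stand at 31% of their change in bond order. The blind forecast that the transition state would be central does not hold: this is an early transition state.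

Next comes the cost of reaching that point. Unless the sentence names something else, read every energy as free energy (low modes after Grimme, 1 M) at ωB97M-V/def2-TZVP on geometries from B3LYP-D3(BJ)/def2-SVP in the gas phase and every barrier as measured from the separated molecules. Getting each molecule into shape takes energy: the electronic distortion energy of partner A at B3LYP-D3(BJ)/def2-SVP in the gas phase, 20.1 kcal/mol, is larger than that of partner B, 6.1 kcal/mol. Against that stands an electronic interaction energy of -16.4 kcal/mol between the two distorted partners at the transition state at B3LYP-D3(BJ)/def2-SVP in the gas phase. The 20.1 kcal/mol of electronic energy to distort partner A, the 6.1 kcal/mol of electronic energy to distort partner B and the electronic interaction energy of -16.4 kcal/mol between them add up to the barrier of 9.8 kcal/mol in electronic energy above the separated molecules at B3LYP-D3(BJ)/def2-SVP in the gas phase. On the orbital side, the gap from the HOMO of partner A to the LUMO of partner B at B3LYP-D3(BJ)/def2-SVP, 6.8 eV, is larger than the gap from the HOMO of partner B to the LUMO of partner A at B3LYP-D3(BJ)/def2-SVP, 5.5 eV.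

A change of medium is worth a look for anyone choosing a solvent. At B3LYP-D3(BJ)/def2-SVP, in electronic energy, a conductor-like polarizable continuum model of acetonitrile in place of the gas phase raises the barrier, counted from the separated molecules, by 1.5 kcal/mol. With the other model of the same solvent, at B3LYP-D3(BJ)/def2-SVP, in electronic energy, the SMD (solvation model based on density) continuum model of acetonitrile in place of the gas phase moves the barrier, counted from the separated molecules, by 0.4 kcal/mol: the two values count as about the same. The whole step comes out with a reaction energy of -23.1 kcal/mol between the separate, relaxed molecules of the two sides, in free energy (low modes after Grimme, 1 M) at ωB97M-V/def2-TZVP//B3LYP-D3(BJ)/def2-SVP in the gas phase.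

That leaves the height of the climb in free energy. One set of structures, the saddle point and the minima on both sides as optimised at B3LYP-D3(BJ)/def2-SVP, gives a barrier in free energy (low modes after Grimme, 1 M) above the separated molecules in the gas phase of 22.5 kcal/mol at B3LYP-D3(BJ)/def2-SVP, 21.7 kcal/mol at B3LYP-D3(BJ)/6-31G(d), 22.9 kcal/mol at PBE0-D3(BJ)/def2-SVP, 28.5 kcal/mol at ωB97X-D/6-311+G(d,p) and 29.6 kcal/mol at ωB97M-V/def2-TZVP. The blind forecast of 27.0 kcal/mol for the barrier in free energy (low modes after Grimme, 1 M) above the separated molecules at ωB97M-V/def2-TZVP//B3LYP-D3(BJ)/def2-SVP in the gas phase proved 2.6 kcal/mol too low.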